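`C/[N:8]=[C:4](\C(F)(F)F)[O:1][c:6]1ccc([N+](=O)[O-])cc1>>C[N:8]([C:4](C(F)(F)F)=[O:1])[c:6]1ccc([N+](=O)[O-])cc1`

`COC(=O)c1cc[c:6]([O:1]/[C:4](C(F)(F)F)=[N:8]/C)cc1>>COC(=O)c1cc[c:6]([N:8](C)[C:4](C(F)(F)F)=[O:1])cc1`

One class holds both reactions shown: taken from left to right as drawn, either one is a Chapman rearrangement.

Same in both reactions: the atoms that react. In the nitro member and the methoxycarbonyl member alike, the left-hand side has a benzene ring whose carbon C6 carries O1, and O1 is joined to C4. C4 bears a trifluoromethyl group and has a double bond to N8, and N8 carries a methyl group. On the right-hand side of each reaction, N8 has three single bonds: to the methyl carbon, to C4 and to C6. C4 there is the carbon of a carbonyl group, with O1 as its oxygen.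

Bonds, once for both members: C6-N8 is the new bond on the right-hand side, and C6-O1 is gone. O1-C4 rises to a double bond, and C4-N8 drops to a single bond.

The one changed group is the ring substituent: a nitro group in the nitro member, and in the methoxycarbonyl member an ester group joined to the ring through its carbonyl carbon. It is on none of the labelled atoms and on neither ring carbon next to C6. Its ring carbon lies para to C6, three ring bonds away. On the left-hand side, the group stands across the ring from the carbon carrying O1; on the right-hand side, it stands across the ring from the carbon carrying N8.

The same structures, optimised at B3LYP-D3(BJ)/def2-SVP, are used for both kinds of energy, and the harmonic frequencies come from that level; the reaction energies compared come from the single level B3LYP-D3(BJ)/def2-SVP, for the gas phase; lower means further towards the negative; at 1.0 kcal/mol or less apart, two reaction energies are too close to call; a reaction energy is, for both members, the difference between the reactant and the product, each at its lowest located minimum, left-hand side subtracted from right-hand side; each free energy is that of ideal gases at 1 atm and 298.15 K.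

In electronic energy, -19.8 kcal/mol is computed as the reaction energy of the nitro member, -20.8 kcal/mol as that of the methoxycarbonyl member; the two differ by 1.0 kcal/mol: too close to call.

The reaction energies in free energy are -19.1 kcal/mol (the nitro member) and -20.2 kcal/mol (the methoxycarbonyl member); the two differ by 1.1 kcal/mol, with the methoxycarbonyl member the lower.

The difference, the methoxycarbonyl member's reaction energy less the nitro member's, is itself a reaction energy: that of a formal exchange, the methoxycarbonyl member's reaction run forwards and the nitro member's run backwards.

From electronic energy to free energy, +0.7 kcal/mol is the shift of the nitro member's reaction energy and +0.6 kcal/mol that of the methoxycarbonyl member's; the difference between the two changes by 0.1 kcal/mol, from -1.0 kcal/mol to -1.1 kcal/mol.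

In this class, where 178 pairs of 132 reactions are counted, the median shift of a reaction energy is 1.0 kcal/mol in size, the median change of a difference 0.5 kcal/mol; eight in ten differences change by 0.9 kcal/mol or less; 67 pairs can be ranked in electronic energy, and in free energy the ranking is unchanged in 55, reversed in none and lost, as too close, in 12; this pair is one of the pairs counted for the class.

For a pair of the class that was not counted, the difference in electronic energy is kept as the estimate in free energy, with 0.9 kcal/mol either way covering eight cases out of ten; of the 67 ranked pairs the ranking survives in 55; one reaction energy alone shifts by 1.0 kcal/mol in the median, at least double the 0.5 kcal/mol of a difference; agreement between the two settings is counted; the accuracy of the harmonic treatment is a separate matter.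

For this pair the rule is off by 0.1 kcal/mol, a miss within the 0.9 kcal/mol that covers eight pairs in ten; the call is too close in electronic energy; in free energy the lower reaction energy belongs to the methoxycarbonyl member.

How often such an estimate holds was counted on some computed cases of the class; for further cases it may hold less often.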